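`O=[c:6]1[o:1][n:7][c:3](-[c:5]2ccc(-c3ccccc3)nc2)[o:2]1>>O=[C:6]=[O:1].c1ccc(-c2cc[c:5]([N:7]=[C:3]=[O:2])cn2)cc1`

`CN(C)C(=O)c1cc[c:5](-[c:3]2[n:7][o:1][c:6](=O)[o:2]2)cn1>>CN(C)C(=O)c1cc[c:5]([N:7]=[C:3]=[O:2])cn1.O=[C:6]=[O:1]`

The two reactions shown share their class: either one, taken from left to right as drawn, is a loss of carbon dioxide from a dioxazolone to an isocyanate (the Lossen type).

The single change between the two: the phenyl member has a phenyl group where the dimethylcarbamoyl member has a dimethylcarbamoyl group, joined to the ring through its carbonyl carbon. Everything else I need to note applies to both members.

Left-hand side: one molecule, a pyridine ring carrying a five-membered dioxazolone ring. The atoms of that dioxazolone ring are C3, N7, O1, C6 and O2, in that sequence. C6 also carries a carbonyl oxygen outside the ring, and C3 is the atom bonded to C5 of the pyridine.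

Right-hand side: two molecules. One is carbon dioxide, built from C6, O1 and that carbonyl oxygen. The other is the isocyanate, where C5 carries N7, N7 is bound to C3, and C3 is bound to O2.

Bonds: one forms, C5-N7. Three break: C5-C3, N7-O1 and C6-O2. C3-O2 rises to a double bond, and O1-C6 rises to a double bond.

Where the varied group sits: on the ring carbon next to the pyridine nitrogen, three ring bonds from C5 whichever way round the ring I count. C5 is the one pyridine atom whose bonds change, so the group is further off, on neither a changing atom nor a neighbour of one. Its place is the same on both sides of each reaction.

Which member has the lower, that is the more negative, reaction energy is said only for differences above 1.0 kcal/mol; the reaction energies compared are electronic ones, from the single level B3LYP-D3(BJ)/def2-SVP; right-hand side less left-hand side, taken between the separate, relaxed molecules of the two sides: that is either member's reaction energy; in the solvent model no structure is relaxed again: reactants and products stand as optimised in the gas phase. The reaction energies in the gas phase are -41.3 kcal/mol (the phenyl member) and -42.4 kcal/mol (the dimethylcarbamoyl member): the dimethylcarbamoyl member is lower in reaction energy by 1.1 kcal/mol. For the reaction energy in a conductor-like polarizable continuum model of acetonitrile the calculation returns -40.6 kcal/mol for the phenyl member and -41.8 kcal/mol for the dimethylcarbamoyl member: a difference of 1.2 kcal/mol, and the dimethylcarbamoyl member lies lower. Run the dimethylcarbamoyl member's reaction forwards and the phenyl member's backwards, on paper: the energy of that exchange is the dimethylcarbamoyl member's reaction energy less the phenyl member's. As the medium changes, the phenyl member's reaction energy shifts by +0.7 kcal/mol, the dimethylcarbamoyl member's by +0.6 kcal/mol; the difference between the two changes by 0.1 kcal/mol, from -1.1 kcal/mol to -1.2 kcal/mol. For this class the count runs over 269 pairs, which draw on 190 reactions: this change of medium shifts a reaction energy by 1.1 kcal/mol and the difference within a pair by 0.2 kcal/mol, median sizes; in eight pairs out of ten the difference changes by at most 0.5 kcal/mol; a lower member is named in the gas phase in 104 pairs; in the conductor-like model of acetonitrile that member stays lower in 96, gives way in none, and the call is too close in 8; the pairs counted for the class include this pair. For one more pair from the class, carry the difference in the gas phase over unchanged; eight times out of ten the difference in the conductor-like model of acetonitrile lies within 0.5 kcal/mol of that; of the 104 ranked pairs the ranking survives in 96; for a single reaction energy the median shift is 1.1 kcal/mol: at least twice a difference's 0.2 kcal/mol; the accuracy of the continuum model is not what these counts test. Held against that rule, this pair's difference changes by 0.1 kcal/mol, within the rule's 0.5 kcal/mol; the dimethylcarbamoyl member stays the lower member, in the gas phase and in the conductor-like model of acetonitrile.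

How often such an estimate holds was counted on some computed cases of the class; for further cases it may hold less often.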